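In `[CH:1]1=[CH:9]C[CH:8]=[CH:4]1` the carbons C9, C1, C4 and C8 carry the two double bonds of the carbocycle, and a methylene group joins C9 to C8. In `O=C/[CH:6]=[CH:3]/c1ccco1` the double bond C6-C3 carries an aldehyde group on C6 and a furyl ring on C3. Two bonds form, C9-C6 and C8-C3, so a new ring closes, bridged by the methylene group. C9-C1, C4-C8 and C6-C3 each drop to a single bond, and C1-C4 rises to a double bond. The product is `O=C[C@H]1[C@H](c2ccco2)[C@@H]2C=C[C@H]1C2`. At the transition state the reacting atoms form a ring of six atoms; its shape is exo, with the enal s-cis.

The forecaster reasoned that the aldehyde group activates the double bond, while it thought the furyl ring donates into that bond and offsets a part of the activation. The extended conjugation of the enal was expected to cost extra energy on the way to the transition state, and the exo and s-cis arrangement should add a further penalty. For the reaction energy the forecaster argued that two pi bonds are traded for two sigma bonds, and that the lost furyl conjugation would trim the release only slightly.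

As convention, barriers are counted from the separated molecules; unless something else is named they are given in electronic energy, in the gas phase, at ωB97M-V/def2-TZVP//B3LYP-D3(BJ)/def2-SVP. The saddle point then stands at a barrier of 14.6 kcal/mol in electronic energy above the separated molecules at ωB97M-V/def2-TZVP//B3LYP-D3(BJ)/def2-SVP in the gas phase. On this height, the blind forecast of 17.5 kcal/mol for the barrier in electronic energy above the separated molecules at ωB97M-V/def2-TZVP//B3LYP-D3(BJ)/def2-SVP in the gas phase was 2.9 kcal/mol too high. The product side lies at a -24.1 kcal/mol reaction energy in electronic energy between the separate, relaxed molecules of the two sides at ωB97M-V/def2-TZVP//B3LYP-D3(BJ)/def2-SVP in the gas phase. The blind forecast of -27.0 kcal/mol for the reaction energy in electronic energy between the separate, relaxed molecules of the two sides at ωB97M-V/def2-TZVP//B3LYP-D3(BJ)/def2-SVP in the gas phase was 2.9 kcal/mol too low.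

The first thing that can be varied is the starting point of the count. The two partners form a complex ahead of the saddle point, and from there the calculation gives a barrier of 18.9 kcal/mol in electronic energy above the complex of the two partners at ωB97M-V/def2-TZVP//B3LYP-D3(BJ)/def2-SVP in the gas phase. At the geometry's own level, counted from the complex of the two partners the barrier in electronic energy at B3LYP-D3(BJ)/def2-SVP in the gas phase is 6.8 kcal/mol higher than counted from the separated molecules. Keep basis-set superposition in mind: with a double-zeta basis, partners that sit close use each other's basis functions, so the complex and the saddle point both come out a few kcal/mol too low relative to the separated molecules.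

The second is the level of theory applied to the same geometries: with the saddle point and the minima on both sides kept as optimised at B3LYP-D3(BJ)/def2-SVP, the barrier in electronic energy above the separated molecules in the gas phase comes to 9.9 kcal/mol at B3LYP-D3(BJ)/def2-SVP, 20.9 kcal/mol at B3LYP/6-31G(d), 6.7 kcal/mol at PBE0-D3(BJ)/def2-SVP, 15.4 kcal/mol at ωB97X-D/6-311+G(d,p) and 14.6 kcal/mol at ωB97M-V/def2-TZVP. Expressed as shifts, set against B3LYP-D3(BJ)/def2-SVP, B3LYP/6-31G(d)//B3LYP-D3(BJ)/def2-SVP raises the barrier, counted from the separated molecules, by 11.0 kcal/mol, both in electronic energy in the gas phase. In the opposite direction, set against B3LYP-D3(BJ)/def2-SVP, PBE0-D3(BJ)/def2-SVP//B3LYP-D3(BJ)/def2-SVP lowers the barrier, counted from the separated molecules, by 3.2 kcal/mol, both in electronic energy in the gas phase. Finally, set against B3LYP-D3(BJ)/def2-SVP, ωB97X-D/6-311+G(d,p)//B3LYP-D3(BJ)/def2-SVP raises the barrier, counted from the separated molecules, by 5.5 kcal/mol, both in electronic energy in the gas phase.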